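The reactant end of the path holds two molecules, `[O-][N+]#CBr` and `C/C=C/c1cccc(Cl)c1`. The step as drawn, with the reacting atoms labelled, is `Br[C:7]#[N+:4][O-:8].C/[CH:5]=[CH:3]/c1cccc(Cl)c1>>C[C@@H:5]1[O:8][N:4]=[C:7](Br)[C@H:3]1c1cccc(Cl)c1`. As drawn, from left to right, this step is a 1,3-dipolar cycloaddition of a nitrile oxide to an alkene.

In the nitrile oxide, bromine is bonded to C7, C7 is joined by a triple bond to N4, and N4, with a formal positive charge, is bonded to O8, which has a formal negative charge. In the alkene, C3 and C5 are joined by a double bond; C3 carries a benzene ring with a chlorine substituent and C5 carries a methyl group.

A comparison of the two sides of the drawing settles which atoms are linked. C7 bonds to C3, the carbon with the ring, and O8 bonds to C5, the carbon with the methyl group. Thus two bonds form, C7-C3 and O8-C5. C3-C5 drops to a single bond, and C7-N4, triple on the left, is drawn double on the right. The product, `C[C@@H:5]1[O:8][N:4]=[C:7](Br)[C@H:3]1c1cccc(Cl)c1`, contains a ring of five atoms: three of them, C7, N4 and O8, come from the nitrile oxide, and two, C3 and C5, come from the alkene. No atom in it has a formal charge, and C3 and C5 each carry four different groups.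

The structures give the connections; the energies and the progress of the bonds have to come from the calculation. For all that comes next, energies are given in electronic energy at B3LYP-D3(BJ)/def2-SVP in the gas phase and a barrier is counted from the complex of the two partners, unless something else is named. Throughout, the bond orders are of Wiberg's kind, in the IAO basis and the charges are IAO charges. Along the path the bonds change in one stage.

Where on the path does the transition state lie? The transition state lies at 29% of the stretch of the path in which the bonds change. The atoms to look at there are C7 and C3, and O8 and C5: at 29% of the stretch of the path in which the bonds change, the electronic energy at B3LYP-D3(BJ)/def2-SVP in the gas phase is 12.3 kcal/mol above the complex of the two partners, with C7-C3 at 2.26 Å (bond order 0.25), O8-C5 at 2.36 Å (0.20).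

How far have the bond changes come at this saddle point? Judged by how far the bond changes have come at the transition state, 24% on average (under 40% early, over 60% late), the transition state is early; the per cent of the stretch says where it lies on the way, which is another measure.

How high is the barrier? The calculation gives a barrier of 12.3 kcal/mol in electronic energy above the complex of the two partners at B3LYP-D3(BJ)/def2-SVP in the gas phase. Beside it stands a barrier of 15.0 kcal/mol in electronic energy above the complex of the two partners at ωB97M-V/def2-TZVP//B3LYP-D3(BJ)/def2-SVP in the gas phase.

Then the same two bonds, C7-C3 and O8-C5, are the ones to look at, and at 99% of the stretch of the path in which the bonds change, the electronic energy at B3LYP-D3(BJ)/def2-SVP in the gas phase is 33.0 kcal/mol below the complex of the two partners, with C7-C3 at 1.57 Å (bond order 0.94), O8-C5 at 1.60 Å (0.84). The point at 99% of that stretch is not the path's end: its energy stands 8.3 kcal/mol above the minimum at the product end of the path. Overall, the step has a reaction energy of -41.3 kcal/mol in electronic energy between the minima at the two ends of the path at B3LYP-D3(BJ)/def2-SVP in the gas phase. This step's reaction energy is better taken from ωB97M-V/def2-TZVP, which on the same geometries gives -51.5 kcal/mol.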